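`C/[N:5]=[CH:7]/[CH:4]=[CH:2]\[O:6][C:1](=O)c1ccccc1Cl>>C[N:5](/[CH:7]=[CH:4]\[CH:2]=[O:6])[C:1](=O)c1ccccc1Cl`

`C[Si](C)(C)C[C:1](=O)[O:6]/[CH:2]=[CH:4]\[CH:7]=[N:5]\C>>C[Si](C)(C)C[C:1](=O)[N:5](C)/[CH:7]=[CH:4]\[CH:2]=[O:6]`

The two reactions shown share their class: either one, taken from left to right as drawn, is a 1,5-shift of an acyl group from oxygen to nitrogen.

The single change between the two structures is the group on C1: a 2-chlorophenyl group in the 2-chlorophenyl member, a (trimethylsilyl)methyl group in the (trimethylsilyl)methyl member. The left-hand side of each reaction is an ester. Its acyl carbon C1 is bonded to O6, and O6 begins an open chain of five atoms, O6, C2, C4, C7 and N5, in which C4-C2 and N5-C7 are the double bonds. The right-hand side is an amide whose nitrogen is N5, and the same five atoms now end in the aldehyde oxygen O6. In both reactions the new bond N5-C1 forms and O6-C1 breaks. Within the chain, C4-C2 and N5-C7 each drop to a single bond, while C7-C4 and C2-O6 each rise to a double bond. The changed group stands on C1 on both sides, directly on an atom whose bonds change. Its neighbour on C1 is O6 on the left-hand side and N5 on the right-hand side. In the 2-chlorophenyl member a ring carbon is bonded to C1, and the chlorine stands on the adjacent ring carbon, three bonds from C1. In the (trimethylsilyl)methyl member a methylene carbon is bonded to C1, and the silicon, two bonds from C1, carries three methyl groups.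

Lower means further towards the negative; at 1.0 kcal/mol or less apart, two reaction energies are too close to call; both reaction energies are defined alike: the difference between the reactant and the product, each at its lowest located minimum, with the left-hand side subtracted; the level B3LYP-D3(BJ)/def2-SVP and electronic energy are common to the four reaction energies; structures are not part of the comparison: reactants and products are the gas-phase ones in both media.

The reaction energies in the gas phase are -9.0 kcal/mol (the 2-chlorophenyl member) and -6.1 kcal/mol (the (trimethylsilyl)methyl member), so that the 2-chlorophenyl member lies 2.9 kcal/mol lower.

In a conductor-like polarizable continuum model of acetonitrile, -10.1 kcal/mol is computed as the reaction energy of the 2-chlorophenyl member, -9.7 kcal/mol as that of the (trimethylsilyl)methyl member: a difference of 0.4 kcal/mol, too close to call.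

Subtracting the 2-chlorophenyl member's reaction energy from the (trimethylsilyl)methyl member's gives the energy of a formal exchange: the (trimethylsilyl)methyl member's reaction forwards, the 2-chlorophenyl member's backwards.

The step from the gas phase to the conductor-like model of acetonitrile changes the reaction energy of the 2-chlorophenyl member by -1.1 kcal/mol and that of the (trimethylsilyl)methyl member by -3.6 kcal/mol; the difference reads +2.9 kcal/mol in the gas phase and +0.4 kcal/mol in the conductor-like model of acetonitrile and so changes by 2.5 kcal/mol.

From 147 reactions of this class 168 pairs were formed and counted: this change of medium shifts a reaction energy by 2.0 kcal/mol and the difference within a pair by 1.1 kcal/mol, median sizes; in eight pairs out of ten the difference changes by at most 2.2 kcal/mol; a lower member is named in the gas phase in 107 pairs; in the conductor-like model of acetonitrile that member stays lower in 82, gives way in 2, and the call is too close in 23; this pair is part of that count.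

If a further pair from the class is to be judged, the difference in the gas phase is kept as the estimate in the conductor-like model of acetonitrile, with 2.2 kcal/mol either way covering eight cases out of ten; of the 107 ranked pairs the ranking survives in 82; the 1.1 kcal/mol of a difference compares with 2.0 kcal/mol for a reaction energy on its own: larger, though not double; the accuracy of the continuum model is not what these counts test.

For this pair the rule is off by 2.5 kcal/mol, a miss outside the 2.2 kcal/mol that covers eight pairs in ten; in the gas phase the lower reaction energy belongs to the 2-chlorophenyl member; in the conductor-like model of acetonitrile the call is too close.

How often such an estimate holds was counted on some computed cases of the class; for further cases it may hold less often.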